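Look at what sits on the reacting atoms as drawn: `CC(C)(Br)[C:9]#[CH:4].C[BH:6]C>>CC(C)(Br)[C:9](=[CH2:4])[B:6](C)C`. As drawn, from left to right, this step is a hydroboration of an alkyne by a free monomeric borane, boron and hydrogen adding to one side over four centres. The alkyne is terminal. C4 carries one hydrogen, and C9 carries a saturated carbon that holds two methyl groups and a bromine. The partner is dimethylborane: B6 carries two methyl groups and H6, and has three neighbours in all. The B6-H6 bond breaks, C4-H6 forms at the terminal carbon, and C9-B6 forms at the substituted carbon. C9-C4 drops from triple to double. The product is an alkene with a methylene end at C4, which now bears the former H6 and its original hydrogen. C9 bears B6 and the bromine-holding carbon, and B6 bears C9 and its two methyl groups. The two barriers are taken from the separated molecules; one level serves throughout, B3LYP-D3(BJ)/def2-SVP, for geometries and harmonic frequencies too; free energies are for ideal gases at 1 atm each, 298.15 K; in this class two molecules meet at the saddle point. A Gibbs free energy of activation adds to the electronic barrier the changes in zero-point energy, thermal enthalpy and, times minus the temperature, entropy. The electronic barrier of this step, 2.2 kcal/mol, becomes 17.2 kcal/mol in free energy: the correction amounts to +15.0 kcal/mol. The entropy term alone comes to +13.6 kcal/mol: at the saddle point two molecules move as one unit, and free motion has turned into vibration. The class is counted over 76 steps: their median correction is +13.5 kcal/mol, and four in five of them fall between +10.9 kcal/mol and +14.5 kcal/mol; the step told here lies over that range. With only the electronic barrier of a further step in hand: add 13.5 kcal/mol, keep 2.6 kcal/mol as margin; at least four of five counted steps lay inside. Checked on this step itself: 15.7 kcal/mol from the rule, 17.2 kcal/mol from the calculation, a distance of 1.5 kcal/mol, inside the margin; the margin is the greater distance from the median to an end of the range, so a step past the end nearer the median may still fall inside it.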